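`COC(=O)[c:9]1[n:2][n:4][n:3](-c2ccccc2Cl)[n:1]1`

Look at the ring as drawn before you think about anything else. It has five atoms: one carbon, C9, and four nitrogens, N1, N2, N3 and N4. C9 carries the ester group. N3 carries a phenyl ring with a chlorine next to the point of attachment. N1 sits between C9 and N3, while N2 and N4 are bonded to each other on the far side of the ring and carry no substituent. Here is the step, with labels on the reacting atoms: `COC(=O)[c:9]1[n:2][n:4][n:3](-c2ccccc2Cl)[n:1]1>>COC(=O)[C:9]#[N+:1][N-:3]c1ccccc1Cl.[N:2]#[N:4]`. The step drawn here, read from left to right, is a loss of dinitrogen from a 2,5-disubstituted tetrazole to a nitrile imine.

Read the drawing from left to right and you can say which bonds must go. Two bonds break, C9-N2 and N3-N4. N2 and N4 leave as dinitrogen. What remains is a chain of C9, N1 and N3, with the ester group at one end and the chlorophenyl ring at the other.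

What would you expect from that, with no computer at hand? Here is how a forecaster went about it from the structures alone. The forecaster reasoned that no new bond would form, so the ring should come apart in a single stage through one transition state. It argued that the products should lie above the ring in electronic energy, so the transition state should be late. The forecaster thought a nitrogen-nitrogen single bond should be weaker than a carbon-nitrogen bond, and it reasoned that the aryl group on N3 could take up developing negative charge. It concluded that N3-N4 should lengthen ahead of C9-N2. The forecaster argued that the ester group on C9 and the aryl group on N3 should each lower the barrier somewhat against a bare ring.

Now let the calculation speak. What follows is electronic energy at B3LYP-D3(BJ)/def2-SVP in the gas phase wherever nothing else is named, with each barrier counted from the minimum at the reactant end of the path. Bond orders are Wiberg bond orders in the IAO basis. Keep your eye on C9-N2 and N3-N4 as you walk along the path. At 25% of the stretch of the path in which the bonds change the electronic energy at B3LYP-D3(BJ)/def2-SVP in the gas phase is 22.1 kcal/mol above the minimum at the reactant end of the path, with C9-N2 at 1.39 Å (bond order 1.14), N3-N4 at 1.90 Å (0.60).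

Which of the two bonds goes ahead? The blind forecast that N3-N4 would change before C9-N2 along the path holds: along the path C9-N2 lags behind N3-N4. And where along the stretch does each bond get to the middle of its change? N3-N4 is half changed at 24% of the stretch of the path in which the bonds change. C9-N2 is half changed at 66% of that stretch.

Where does the transition state lie? The transition state lies at 71% of that stretch. And how should you read that position? The blind forecast that the transition state would be late holds: judged by how far the bond changes have come at the transition state, 72% on average (under 40% early, over 60% late), the transition state is late; the per cent of the stretch says where it lies on the way, which is another measure. How many stages does the path have? The blind forecast that the path would run in one stage does not hold: the path runs in two stages through a single transition state, with no minimum between them.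

How high is the summit? The calculation gives a barrier of 42.9 kcal/mol in electronic energy above the minimum at the reactant end of the path at ωB97M-V/def2-TZVP//B3LYP-D3(BJ)/def2-SVP in the gas phase. Beside that stands a barrier of 32.3 kcal/mol in electronic energy above the minimum at the reactant end of the path at B3LYP-D3(BJ)/def2-SVP in the gas phase. The blind forecast of 36.0 kcal/mol for the barrier in electronic energy above the minimum at the reactant end of the path at B3LYP-D3(BJ)/def2-SVP in the gas phase was 3.7 kcal/mol too high.

Walk on, and look once more at C9-N2 and N3-N4. At 99% of the stretch of the path in which the bonds change the electronic energy at B3LYP-D3(BJ)/def2-SVP in the gas phase is 21.9 kcal/mol above the minimum at the reactant end of the path, with C9-N2 at 2.35 Å (bond order 0.08), N3-N4 at 2.54 Å (0.06). At 99% of that stretch the path is not yet at its end: the energy there lies 9.1 kcal/mol above the minimum at the product end of the path. The step has a reaction energy in electronic energy between the minima at the two ends of the path at B3LYP-D3(BJ)/def2-SVP in the gas phase that comes to 12.8 kcal/mol.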